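`Fc1cc(F)cc(/[N:8]=[CH:4]/[C:6]2=[C:9]([CH3:2])CCC2)c1`

Notes to self on this imine. N8 carries a difluorophenyl ring and is doubly bonded to C4, the imine carbon. C4 holds one hydrogen and is joined to C6. C6 is doubly bonded to C9, so the imine is conjugated with a ring alkene. Both alkene carbons belong to a carbon ring of five members, the other three being methylene groups. C9 also carries a methyl group, C2, and H2 is one of its hydrogens. N8 has no hydrogen in the reactant.

The step as drawn: `Fc1cc(F)cc(/[N:8]=[CH:4]/[C:6]2=[C:9]([CH3:2])CCC2)c1>>Fc1cc(F)cc([NH:8]/[CH:4]=[C:6]2/CCC[C:9]2=[CH2:2])c1`.

As drawn, from left to right, this step is a [1,5] sigmatropic shift of hydrogen from a methyl group, cis to the imine carbon and facing the lone pair of nitrogen, to the nitrogen of a 1-azadiene, giving a dienamine.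

H2-N8 forms and H2-C2 breaks. C4-N8 and C9-C6 each drop to a single bond, while C2-C9 and C6-C4 each rise to a double bond. In the drawn product N8 holds the former H2 and the aryl ring, and C2 is a methylene end on C9.

From the structures alone the forecaster reasoned that N8, C4, C6, C9, C2 and H2 would make up one cyclic array. It reasoned that no intermediate was plausible, and it pictured H2 passing through a single cyclic transition state. The forecaster expected the two bonds to change together along the path. The forecaster thought that the methyl carbon-hydrogen bond would be strong and would get little assistance. It thought that nitrogen would be a better hydrogen acceptor than carbon, and that the aryl group should help the developing nitrogen lone pair. The forecaster judged the barrier from those points. The forecaster expected the product to lie close to the reactant in energy because the difluorophenyl group would conjugate with the nitrogen. It inferred a central transition state with H2 near midway between C2 and N8.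

Now the path. Conventions for everything below: what follows is electronic energy at B3LYP-D3(BJ)/def2-SVP in the gas phase, with each barrier counted from the minimum at the reactant end of the path, wherever nothing else is named. The bond orders are of Wiberg's kind, in the IAO basis.

The atom to watch is H2, on its way from C2 to N8. 27% into the stretch of the path in which the bonds change, the electronic energy at B3LYP-D3(BJ)/def2-SVP in the gas phase stands at 20.7 kcal/mol above the minimum at the reactant end of the path; H2-N8 is 1.55 Å long (bond order 0.21), H2-C2 is 1.21 Å long (0.69).

Where does the transition state lie? The transition state lies at 40% of the stretch of the path in which the bonds change. Now for the position of the saddle point: the blind forecast that the transition state would be central holds: early or late is judged here by the bond orders: on average the two forming and breaking bonds have come 51% of their way at the transition state (early under 40%, late over 60%), which makes it central; the place on the way, in per cent of the stretch, is a second measure.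

The climb to it comes out as a 30.4 kcal/mol barrier at ωB97M-V/def2-TZVP//B3LYP-D3(BJ)/def2-SVP in the gas phase, in electronic energy, above the minimum at the reactant end of the path. The path's own profile has a 26.4 kcal/mol barrier at B3LYP-D3(BJ)/def2-SVP in the gas phase, in electronic energy, above the minimum at the reactant end of the path. The blind forecast of 30.0 kcal/mol for the barrier in electronic energy above the minimum at the reactant end of the path at B3LYP-D3(BJ)/def2-SVP in the gas phase came out 3.6 kcal/mol too high.

Do the two bonds change in one go or one after the other? H2-C2 is half changed at 38% of the stretch of the path in which the bonds change, and H2-N8 is half changed at 40% of that stretch. The blind forecast that the two bonds would change together along the path is left without a verdict here.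

Then H2-N8 and H2-C2 are the bonds to read again. 48% into the stretch of the path in which the bonds change, the electronic energy at B3LYP-D3(BJ)/def2-SVP in the gas phase stands at 23.6 kcal/mol above the minimum at the reactant end of the path; H2-N8 is 1.18 Å long (bond order 0.61), H2-C2 is 1.54 Å long (0.27).

From the point at 48% of that stretch the energy has 21.3 kcal/mol yet to fall to the minimum at the product end of the path. The calculation gives a 2.3 kcal/mol reaction energy at B3LYP-D3(BJ)/def2-SVP in the gas phase, in electronic energy, between the minima at the two ends of the path.

And the shape of the path? The blind forecast that the path would run in one stage holds: the path has a single stage.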